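`[CH:7]#[N+:9][O-:1].C[C:2](C)=[CH2:8]>>C[C:2]1(C)[CH:7]=[N:9][O:1][CH2:8]1`

`Clc1ccccc1[C:7]#[N+:9][O-:1].C[C:2](C)=[CH2:8]>>C[C:2]1(C)[C:7](c2ccccc2Cl)=[N:9][O:1][CH2:8]1`

As drawn, from left to right, either reaction is a 1,3-dipolar cycloaddition of a nitrile oxide to an alkene.

The single change between the two structures is the group on C7: a hydrogen atom in the hydrogen member, a 2-chlorophenyl group in the 2-chlorophenyl member. This group sits directly on a reacting atom, C7. In the 2-chlorophenyl member, C7 is bonded to a benzene ring whose chlorine stands on the neighbouring ring carbon. All else in the drawing is common to both members. Each dipole is a nitrile oxide, a chain of C7, N9 and O1 with a C7-N9 triple bond, a formal positive charge on N9 and a formal negative charge on O1. Each alkene is isobutene: C2 carries two methyl groups and is double-bonded to the methylene end C8. Two bonds form, C7-C2 and O1-C8, and no bond breaks as drawn. C2-C8 drops to a single bond, and C7-N9 is drawn as a double bond in the product. The products are isoxazolines, five-membered rings of O1, N9, C7, C2 and C8, drawn without formal charges. The two methyl groups remain on C2, and the varied group remains on C7.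

One set of geometries, from the gas phase, serves both media; the two barriers have one kind of zero: the separated molecules; the barriers are told in electronic energy, all of them at B3LYP-D3(BJ)/def2-SVP; two barriers that lie 1.0 kcal/mol or less apart count as too close to call.

In the gas phase, the hydrogen member has a barrier of 14.1 kcal/mol and the 2-chlorophenyl member one of 12.7 kcal/mol; the 2-chlorophenyl member's is the lower by 1.4 kcal/mol.

The hydrogen member comes to a barrier of 14.9 kcal/mol in a conductor-like polarizable continuum model of toluene, the 2-chlorophenyl member to one of 13.2 kcal/mol; the gap is 1.7 kcal/mol, and the lower barrier is the 2-chlorophenyl member's.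

Between the gas phase and the conductor-like model of toluene the two barriers move by +0.8 kcal/mol (the hydrogen member) and +0.5 kcal/mol (the 2-chlorophenyl member); the 2-chlorophenyl member's barrier less the hydrogen member's makes a gap of -1.4 kcal/mol before the change and of -1.7 kcal/mol after, a move of 0.3 kcal/mol.

For the 781 pairs counted in this class, which 884 reactions make up, barriers move by 0.9 kcal/mol in the median, gaps by 0.2 kcal/mol, each taken without its sign; in eight of ten pairs the gap moves by 0.4 kcal/mol at most; counted over the 445 pairs whose gap is called in the gas phase: the same order in the conductor-like model of toluene in 420, the other order in none, too close to call in 25; this pair is among those counted.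

For a further pair of this class, what the gap is in the gas phase serves as the estimate in the conductor-like model of toluene, and 0.4 kcal/mol is what eight of ten keep within; against a gap's 0.2 kcal/mol, a barrier's own median move is 0.9 kcal/mol: twice as much or more; what is counted is how the change of medium carries through a pair, not the error of the continuum model.

Here the gap moves by 0.3 kcal/mol and so lies within the 0.4 kcal/mol that eight of ten keep; the order of the two holds, with the 2-chlorophenyl member the lower in the gas phase as in the conductor-like model of toluene.

How often such an estimate holds was counted on some computed cases of the class; for further cases it may hold less often.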